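`C[N+:5](C)([O-:2])[CH2:6]/[CH:1]=[CH:7]/c1ccc(C#N)cc1>>C[N:5](C)[O:2][C@@H:7](c1ccc(C#N)cc1)[CH:1]=[CH2:6]`

`C[N+:5](C)([O-:2])[CH2:6]/[CH:1]=[CH:7]/C1CC1>>C[N:5](C)[O:2][C@@H:7](C1CC1)[CH:1]=[CH2:6]`

As drawn, from left to right, either reaction is a [2,3]-Meisenheimer rearrangement of an allylic amine oxide.

The single change between the two structures is the group on C7: a 4-cyanophenyl group in the 4-cyanophenyl member, a cyclopropyl group in the cyclopropyl member. The rest of the drawing is common to both reactions. Each reactant is a tertiary amine oxide. N5 carries a formal positive charge and bears two methyl groups, the oxide oxygen O2 with its formal negative charge, and the methylene carbon C6. C6 is joined to C1, and C1 is joined by a double bond to C7, which carries one hydrogen and the varied group. The atoms O2, N5, C6, C1 and C7 make up an open chain, and its two ends become bonded to each other. In the same step, C7-O2 forms and C6-N5 breaks, C1-C6 rises to a double bond, and C7-C1 drops to a single bond. O2 stays bonded to N5. The varied group sits directly on C7, an atom that gains a bond, and it remains there in the product. The 4-cyanophenyl group is a benzene ring with a cyano group para to its point of attachment. The cyclopropyl group is a three-membered carbon ring. Each product is an uncharged hydroxylamine ether: the dimethylamino nitrogen N5 is bonded to O2, O2 to C7, and C7 bears a hydrogen, the varied group and a vinyl group made up of C1 and C6.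

Both levels use one set of geometries, optimised at B3LYP-D3(BJ)/def2-SVP; two barriers that lie 1.0 kcal/mol or less apart count as too close to call; for either member a barrier is the height above the reactant at its lowest located minimum; the numbers compared are electronic energies in the gas phase.

For the 4-cyanophenyl member the barrier at B3LYP-D3(BJ)/def2-SVP is 9.7 kcal/mol, for the cyclopropyl member it is 9.9 kcal/mol; with 0.2 kcal/mol between the two, the barriers are too close to call.

The barriers at ωB97M-V/def2-TZVP are 21.9 kcal/mol for the 4-cyanophenyl member and 20.1 kcal/mol for the cyclopropyl member: the two lie 1.8 kcal/mol apart, and the cyclopropyl member has the lower barrier.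

The barriers move by +12.2 kcal/mol for the 4-cyanophenyl member and by +10.2 kcal/mol for the cyclopropyl member between B3LYP-D3(BJ)/def2-SVP and ωB97M-V/def2-TZVP; the gap, the cyclopropyl member's barrier less the 4-cyanophenyl member's, goes from +0.2 kcal/mol to -1.8 kcal/mol: a move of 2.0 kcal/mol.

For the 128 pairs counted in this class, which 81 reactions make up, a single barrier moves by a median of 11.0 kcal/mol, the gap of a pair by a median of 1.1 kcal/mol, signs left aside; eight of ten gaps stay within 1.8 kcal/mol; the order that is called at B3LYP-D3(BJ)/def2-SVP, in 64 pairs, stands at ωB97M-V/def2-TZVP in 54, is turned round in none and is too close to call in 10; the class's count takes in this pair too.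

As for a further pair of this class, carry the gap over from B3LYP-D3(BJ)/def2-SVP to ωB97M-V/def2-TZVP unchanged and allow 1.8 kcal/mol, which covers eight cases of ten; against a gap's 1.1 kcal/mol, a barrier's own median move is 11.0 kcal/mol: twice as much or more; what is counted is what the change of level does to a pair's gap, not the error of either level.

With 2.0 kcal/mol, the move of this pair's gap lies beyond the allowance of 1.8 kcal/mol; at B3LYP-D3(BJ)/def2-SVP the two are too close to call; at ωB97M-V/def2-TZVP the cyclopropyl member has the lower barrier.

How often such an estimate holds was counted on some computed cases of the class; for further cases it may hold less often.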